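The bonds that have to be made and broken can be read from the labelled reaction `Br[C:1]#[N+:5][O-:2].C[C:7](c1ncco1)=[S:6]>>C[C@:7]1(c2ncco2)[O:2][N:5]=[C:1](Br)[S:6]1`. The step drawn here, read from left to right, is a 1,3-dipolar cycloaddition of a nitrile oxide to a thiocarbonyl group. The bonds to be made are C1-S6 and O2-C7, and every pair of atoms bonded on the left is still bonded on the right. The nitrile oxide `Br[C:1]#[N+:5][O-:2]` is a chain of four heavy atoms: bromine on C1, a triple bond C1-N5, and a single bond from N5 to O2, with a formal positive charge on N5 and a formal negative charge on O2. The thiocarbonyl partner `C[C:7](c1ncco1)=[S:6]` has its double bond at S6-C7, and C7 carries a methyl group and an oxazole ring, attached through the ring carbon that lies between the ring nitrogen and the ring oxygen. The product `C[C@:7]1(c2ncco2)[O:2][N:5]=[C:1](Br)[S:6]1` contains a new five-membered ring, which runs through C7, O2, N5, C1 and S6 and back to C7. C1-S6 joins the bromine-bearing carbon to the sulfur, and O2-C7 joins the oxygen of the nitrile oxide to the thiocarbonyl carbon. S6-C7 drops to a single bond. C1-N5, triple on the left, is a double bond on the right, where N5 and O2 carry no formal charge. C7 bears four different groups in the product, the methyl group, the oxazole ring, O2 and S6, and it is drawn as a stereocentre of one configuration. The class is one in which two molecules become one; the level is B3LYP-D3(BJ)/def2-SVP in the gas phase, for geometries and harmonic frequencies too; both reaction energies are differences between the separate, relaxed molecules of the two sides, product side less reactant side; free energies are for ideal gases at 298.15 K, each species at 1 atm. This step's reaction energy is -40.5 kcal/mol in electronic energy and -25.1 kcal/mol in free energy: a correction of +15.4 kcal/mol. +14.2 kcal/mol is the entropy term by itself: two freely moving molecules have become one, which trades translation and rotation for vibration; the remaining +1.2 kcal/mol of the correction comes from zero-point energy and thermal enthalpy. Across all classes, over 22,021 computed steps in which two molecules become one (none larger than 28 non-hydrogen atoms), +18.1 kcal/mol is the median correction, and from +16.1 kcal/mol to +19.7 kcal/mol lie four in five; without a class to go by, the estimate is the electronic reaction energy plus 18.1 kcal/mol, give or take 2.0 kcal/mol. That margin comes from the classes counted, most of them cycloadditions, and does not hold for every class: many steps that join two molecules add only about 15 kcal/mol. Narrowed to this class (71 counted steps) the median correction is +16.5 kcal/mol and four in five fall between +15.3 kcal/mol and +18.0 kcal/mol; this step's own correction lies inside that range. To estimate the reaction energy in free energy of a further step of this class, add 16.5 kcal/mol to its electronic reaction energy and allow 1.5 kcal/mol, that range's farthest reach from its median; such a margin covers the correction alone and says nothing of how accurate either reaction energy is. The coarser rule, worked on this step, gives -22.4 kcal/mol where the calculation has -25.1 kcal/mol: 2.7 kcal/mol apart, outside the coarser rule's margin of 2.0 kcal/mol. With the class known, -40.5 kcal/mol plus 16.5 kcal/mol comes to -24.0 kcal/mol, which leaves 1.1 kcal/mol to the computed -25.1 kcal/mol, inside the class's margin of 1.5 kcal/mol; on this step the class's rule is the closer of the two. This step's electronic reaction energy is better taken from ωB97M-V/def2-TZVP, which on the same geometries gives -50.1 kcal/mol.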